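How far along its path does the saddle point of this diazo step lie, and does the step go with others of its kind?

Begin with the groups in the drawing, `CC(=O)[CH:9]=[N+:6]=[N-:5].COC[CH:4]=[CH2:8]>>COC[C@H:4]1[C@H:9](C(C)=O)[N:6]=[N:5][CH2:8]1`. In the diazo compound `CC(=O)[CH:9]=[N+:6]=[N-:5]`, C9 carries an acetyl group and one hydrogen, and the carbonyl carbon of that acetyl group is bonded directly to C9. C9 is also joined to N6, and N6 is joined to the terminal N5. N6 bears the formal positive charge and N5 the formal negative one. In the alkene `[CH2:8]=[CH:4]COC`, C8 is a plain methylene end. C4, the other alkene carbon, carries one hydrogen and a methoxymethyl group, and the ether oxygen of that group stands one carbon away from C4.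

As drawn, from left to right, this step is a 1,3-dipolar cycloaddition of a diazo compound to an alkene.

Now read across the arrow to the product `COC[C@@H:4]1[CH2:8][N:5]=[N:6][C@H:9]1C(C)=O`. A new bond C9-C4 joins the carbon of the diazo compound to the substituted alkene carbon. A new bond N5-C8 joins the terminal nitrogen to the methylene end. Those are the two bonds that form. C9-N6 drops to a single bond, and C4-C8 drops to a single bond. N6-N5 is drawn double on both sides of the arrow, and the formal charges on N6 and N5 are absent from the product.

Walk round the product and you meet C4, C9, N6, N5 and C8, then C4 again: a ring of five atoms. The acetyl group stays on C9, which now sits between C4 and N6 and keeps its one hydrogen. The methoxymethyl group stays on C4, which sits between C9 and C8. The two substituents therefore stand on neighbouring ring carbons, and both of these carbons are stereocentres as drawn. C8 remains a methylene, now in the ring and bonded to N5. Every atom of both partners is still present in the product.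

At the saddle point the reacting atoms form a ring of five atoms, and the carbonyl of the acetyl group is s-cis to the reacting C9-N6 double bond. From that point the calculation followed a path down to both ends. How far, then, have C9-C4 and N5-C8 come on that path?

Energies are electronic, at B3LYP-D3(BJ)/def2-SVP in the gas phase, counted from the complex of the two partners; how far a bond has come means the share made of its change in Wiberg bond order between the path's two ends. 19.8 kcal/mol is the barrier, -21.2 kcal/mol the reaction energy. At the saddle point C9-C4 measures 2.21 Å (bond order 0.36) and N5-C8 measures 2.15 Å (bond order 0.38). On the mean the two forming bonds have come 37% of their way at the saddle point; the 657 steps of its class computed alike show a median of 34%, eight of ten between 27% and 39%: this step lies inside that span. Up to a reaction energy of -23.3 kcal/mol, their median, these steps make up the more downhill half, with saddle points at a median of 32%; the other half at 37%: in this class the bonds have come less far at the saddle points of the more downhill steps; this step is of the less downhill half. Three classes computed alike, in the order of their median reaction energies, each with that median and with the median of how far the bonds have come at its saddle points: a 1,3-dipolar cycloaddition of a nitrile oxide to an alkyne, 118 steps: -76.2 kcal/mol, 18%; this step's class, 657 steps: -23.3 kcal/mol, 34%; a [1,7]-sigmatropic hydrogen shift, 67 steps: -3.7 kcal/mol, 49%. At the more reliable ωB97M-V/def2-TZVP the median reaction energy for this step's class would be about -31 kcal/mol in place of -23.3 kcal/mol.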